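We begin with the bonds, and they all stand in `O=[C:2]=[C:3](Cl)Cl.CC(=O)OCC[C:1]#[CH:7]>>CC(=O)OCC[C:1]1=[CH:7][C:3](Cl)(Cl)[C:2]1=O`. C3-C7 forms and C2-C1 forms. C3-C2 drops to a single bond and C1-C7 drops to a double bond. In `O=[C:2]=[C:3](Cl)Cl` C2 carries the oxygen and C3 carries both chlorines. In the alkyne `[CH:7]#[C:1]CCOC(C)=O` C7 is the terminal carbon with its hydrogen, and C1 is the inner one. The product `CC(=O)OCCC1=CC(Cl)(Cl)C1=O` has a four-membered ring.

Now the one change. We write a second alkyne, `[CH:7]#[C:1]CC(C)(C)C`, next to the first and keep the same partner. In both alkynes C1 carries a methylene group, and that methylene carries the group we vary: acetoxymethyl in one member, tert-butyl in the other. Nothing differs at C1, C2, C3 or C7 as drawn, and the atom bonded to C1 is a methylene in both. The varied group hangs from that methylene.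

What does this swap do to the barrier? Does it touch the way the two new bonds share the work at the saddle point? Do the charges on the four reacting carbons move? Does the step end in the same place?

Before we name any energy, we fix our convention: the setting, unless another is named: electronic energy, ωB97M-V/def2-TZVP//B3LYP-D3(BJ)/def2-SVP, the gas phase, with a barrier measured from the separated molecules. Across the pair, from the acetoxymethyl member to the tert-butyl member the barrier in electronic energy above the separated molecules at ωB97M-V/def2-TZVP//B3LYP-D3(BJ)/def2-SVP in the gas phase goes up by 2.5 kcal/mol, from 16.7 kcal/mol to 19.2 kcal/mol.

We turn to each transition state, and for the bonds and atoms there we agree that by bond order is meant the Wiberg bond order in the IAO basis, by charge the IAO charge, at B3LYP-D3(BJ)/def2-SVP. The varied group hangs on the C1 side of the alkyne. The bond to ask about next is C2-C1, with C3-C7 beside it. How do the two stand in the acetoxymethyl member? At the transition state of the acetoxymethyl member, C2-C1 is further along than C3-C7. And in the tert-butyl member? At the transition state of the tert-butyl member, C2-C1 is further along than C3-C7.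

Where does the saddle point lie between the two ends of the path? The transition state is early in both members. What about the progress of each new bond, and the charges on the four reacting carbons? The two members are about the same in the share of its change in bond order that C3-C7 has made, the share of its change in bond order that C2-C1 has made, the charge on C3, the charge on C2, the charge on C1 and the charge on C7, all at the transition state.

That takes us to the other end of the step, the product side. The reaction energy in electronic energy between the separate, relaxed molecules of the two sides at ωB97M-V/def2-TZVP//B3LYP-D3(BJ)/def2-SVP in the gas phase for the acetoxymethyl member, -56.7 kcal/mol, is lower than that for the tert-butyl member, -55.4 kcal/mol.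

Our final look goes back to the barriers, this time from the method that gave us the geometries. The barrier in electronic energy above the separated molecules at B3LYP-D3(BJ)/def2-SVP in the gas phase for the tert-butyl member, 12.5 kcal/mol, is higher than that for the acetoxymethyl member, 8.4 kcal/mol.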